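`CC(=O)OC[C:8]1=[C:4](Cl)[C:3](=[O:5])[C:1](=[O:10])[O:9]1`

Start with what is drawn, and read the ring atom by atom. You have a five-membered ring made of O9, C1, C3, C4 and C8. C1 sits next to the ring oxygen O9 and carries the carbonyl oxygen O10. C3 is its other neighbour and carries a second carbonyl oxygen, O5, so two carbonyl carbons stand side by side in the ring. C4 bears a chlorine atom and is joined by a double bond to C8. C8 is bonded to O9 and bears the acetoxymethyl side chain, a methylene group tied to an acetate ester. Here is the step as drawn: `CC(=O)OC[C:8]1=[C:4](Cl)[C:3](=[O:5])[C:1](=[O:10])[O:9]1>>CC(=O)OC[C:8]([C:4](Cl)=[C:3]=[O:5])=[O:9].[C-:1]#[O+:10]`. The step drawn here, read from left to right, is a loss of carbon monoxide from a furan-2,3-dione to an alpha-oxoketene.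

What do the labels tell you? Two bonds break, O9-C1 and C1-C3, and those are the two bonds that hold C1 in the ring. C1 leaves with O10 as carbon monoxide. The four ring atoms left behind open into a chain. O9-C8 rises to a double bond, C3-C4 rises to a double bond, and C4-C8 drops to a single bond. C3 ends up in a ketene, with O5 on one side and C4 on the other. The chlorine stays on C4 and the side chain stays on C8.

What should you make of this with no computer at hand? Here is what a forecaster reasoned from the structures alone. The forecaster pictured both ring bonds going in one uneven motion through a single transition state, with no intermediate. Which of the two should give way sooner? It reasoned that loosening O9-C1 would let O9 relax into a stabilised carbonyl with C8. Loosening C1-C3 sooner would force the ketene to start forming at C3 while O9 was still locked in the ring, and that should be the less stabilised course. The forecaster concluded that O9-C1 would lengthen ahead of C1-C3. And the energy? The forecaster reasoned that the barrier would have to pay for a carbon-carbon bond and a carbon-oxygen bond breaking at once. It argued that the new carbonyl and the ketene would stabilise the product side. The forecaster thought the triple bond of carbon monoxide would be complete only beyond the transition state, and it concluded that the transition state would be central.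

Time to walk the path with the calculation in hand, and two conventions come along. Unless something else is named, an energy here is an electronic energy at B3LYP-D3(BJ)/def2-SVP in the gas phase, and a barrier is counted from the minimum at the reactant end of the path. By bond order is meant the Wiberg bond order in the IAO basis.

Make a stop now, and watch the two bonds that hold C1 in the ring: their lengths and their bond orders. 50% into the stretch of the path in which the bonds change, the electronic energy at B3LYP-D3(BJ)/def2-SVP in the gas phase stands at 30.1 kcal/mol above the minimum at the reactant end of the path; O9-C1 is 2.14 Å long (bond order 0.20), C1-C3 is 2.09 Å long (0.35).

Where on this stretch does the transition state lie? The transition state lies at 53% of the stretch of the path in which the bonds change. How tall is the climb up to it? For the climb you get a barrier in electronic energy above the minimum at the reactant end of the path at B3LYP-D3(BJ)/def2-SVP in the gas phase that comes to 30.1 kcal/mol. Beside it stands a barrier in electronic energy above the minimum at the reactant end of the path at ωB97M-V/def2-TZVP//B3LYP-D3(BJ)/def2-SVP in the gas phase that comes to 30.3 kcal/mol. The blind forecast of 33.0 kcal/mol for the barrier in electronic energy above the minimum at the reactant end of the path at B3LYP-D3(BJ)/def2-SVP in the gas phase came out 2.9 kcal/mol too high.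

Now the sequence of the two ring bonds. The blind forecast that O9-C1 would change before C1-C3 along the path holds: along the path O9-C1 changes before C1-C3. Follow each bond on its own: O9-C1 reaches half of its change at 23% of the stretch of the path in which the bonds change, and C1-C3 reaches half of its change at 44% of that stretch. At the transition state, O9-C1 is further along than C1-C3.

Do the changes come in one stage or in several? The blind forecast that the path would run in one stage holds: along the path the bonds change in one stage. And the position of the saddle point, measured along the bond changes? The forecast that the transition state would be central does not hold: judged by how far the bond changes have come, the transition state is late.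

Walk on beyond the saddle point and look at O9-C1 and C1-C3 once more. 74% into the stretch of the path in which the bonds change, the electronic energy at B3LYP-D3(BJ)/def2-SVP in the gas phase stands at 28.8 kcal/mol above the minimum at the reactant end of the path; O9-C1 is 2.36 Å long (bond order 0.10), C1-C3 is 2.41 Å long (0.14). The point at 74% of that stretch is not the path's end: its energy stands 8.4 kcal/mol above the minimum at the product end of the path. The calculation gives a reaction energy in electronic energy between the minima at the two ends of the path at B3LYP-D3(BJ)/def2-SVP in the gas phase that comes to 20.4 kcal/mol.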